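`O=[c:9]1[o:6][c:1](-c2ccc(OC(F)(F)F)s2)[n:5][s:3]1`

On C1 of the five-membered ring sits a thiophene ring, joined through the carbon next to its own sulfur; the thiophene carbon on the other side of that sulfur carries a trifluoromethoxy group. C9, the other carbon of the five-membered ring, carries a carbonyl oxygen. The reaction as drawn is `O=[c:9]1[o:6][c:1](-c2ccc(OC(F)(F)F)s2)[n:5][s:3]1>>O=[C:9]=[O:6].FC(F)(F)Oc1ccc([C:1]#[N+:5][S-:3])s1`. As drawn, from left to right, this step is a loss of carbon dioxide from a 1,3,4-oxathiazol-2-one to a nitrile sulfide.

The starting material, `O=[c:9]1[o:6][c:1](-c2ccc(OC(F)(F)F)s2)[n:5][s:3]1`, holds its five ring atoms in this sequence: C9, O6, C1, N5, S3, and back to C9. C1 has three neighbours, namely O6, N5 and the thiophene ring, and bears no hydrogen. S3 has two neighbours in the ring, N5 and C9, and carries no substituent. C9 bears no hydrogen either.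

The product side has two separate molecules. One is carbon dioxide, `O=[C:9]=[O:6]`, with C9 at its centre; one of its oxygens is O6, and the other is the carbonyl oxygen of the ring. The other molecule is the nitrile sulfide `FC(F)(F)Oc1ccc([C:1]#[N+:5][S-:3])s1`, an open chain of C1, N5 and S3 attached to the thiophene ring through C1, with a formal plus charge on N5 and a formal minus charge on S3.

Two bonds of the ring break: C1-O6 and S3-C9. No bond appears between atoms that were unconnected in the starting material. C9-O6 rises to a double bond. C1-N5 rises to a triple bond.

The geometries come from B3LYP-D3(BJ)/def2-SVP and stay the same at both levels; the energies are electronic, in the gas phase; by reaction energy is meant the difference between the separate, relaxed molecules of the two sides. This step's reaction energy reads 13.8 kcal/mol at B3LYP-D3(BJ)/def2-SVP and 22.8 kcal/mol at ωB97M-V/def2-TZVP; that is a shift of +9.0 kcal/mol. Over 261 counted steps of this class, the shift has a median of +7.5 kcal/mol, eight of ten from +6.1 kcal/mol to +9.0 kcal/mol; among those counted, this step lies at the upper end of that span. For a further step of this class, add 7.5 kcal/mol to the value at B3LYP-D3(BJ)/def2-SVP, and the result estimates its reaction energy at ωB97M-V/def2-TZVP, give or take 1.5 kcal/mol, that span's farthest reach from its median; the margin is on the shift between the two levels alone, not on how accurate either level is. Applied to this step, the rule turns 13.8 kcal/mol into 21.3 kcal/mol (plus 7.5 kcal/mol); the calculation at ωB97M-V/def2-TZVP has 22.8 kcal/mol; the difference, 1.5 kcal/mol, is inside the margin.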